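The step as drawn is `COC(OC)/C(C)=[C:3]1\[CH2:8][C:2](=O)[O:9]1>>COC(OC)C(C)=[C:3]=[CH2:8].O=[C:2]=[O:9]`. The step drawn here, read from left to right, is a loss of carbon dioxide from a 4-alkylidene beta-lactone to an allene. The reactant is one molecule built on a four-membered lactone ring, with a carbonyl group in the ring and an exocyclic carbon-carbon double bond on the ring carbon next to the ring oxygen. That ring carbon is C3. The outer carbon of its exocyclic double bond bears a methyl group and a dimethoxymethyl group. C8 is the ring methylene carbon, with two hydrogens; C2 is the carbonyl carbon, with its carbonyl oxygen outside the ring; O9 is the ring oxygen. Two bonds break: C8-C2, between the methylene carbon and the carbonyl carbon, and O9-C3, between the ring oxygen and the alkylidene carbon. The remaining two ring bonds, C8-C3 and C2-O9, each rise to a double bond. No bond forms between atoms that were unbonded in the reactant. The product side holds two molecules. In the allene `[CH2:8]=[C:3]=C(C)C(OC)OC`, C3 is the central carbon and C8 the methylene end, and the methyl and dimethoxymethyl groups share the opposite end. In carbon dioxide `O=[C:2]=[O:9]`, C2 is the central carbon, and its two oxygens are O9 and the former carbonyl oxygen. Throughout this class one molecule becomes two; the geometries, the harmonic frequencies and the energies all come from one level, B3LYP-D3(BJ)/def2-SVP in the gas phase; the two reaction energies told here are taken between the separate, relaxed molecules of the two sides, as the product side's energy less the reactant side's; free energies are for ideal gases at 298.15 K, each species at 1 atm. A correction of -14.3 kcal/mol leads from this step's reaction energy of 3.5 kcal/mol in electronic energy to -10.8 kcal/mol in free energy. The entropy term alone comes to -12.2 kcal/mol: two molecules move and turn freely where one did, and what was vibration is now free motion; the rest of the correction, -2.1 kcal/mol, is zero-point energy and thermal enthalpy. For the 8,144 computed steps of whatever class in which one molecule becomes two, the largest with 24 non-hydrogen atoms, the corrections centre on a median of -15.1 kcal/mol, with four in five between -17.1 kcal/mol and -13.3 kcal/mol; where no class is known, take 15.1 kcal/mol off the electronic reaction energy and keep a margin of 2.0 kcal/mol. That margin comes from the steps counted, most of which lose a small molecule, and does not hold for every class: many steps that split a molecule take off about 18 kcal/mol. -14.1 kcal/mol is the median correction of 60 counted steps of this one class; four in five of them lie from -14.3 kcal/mol to -13.6 kcal/mol; the step told here stands at the lower end of that range. With the class known, take 14.1 kcal/mol off a further step's electronic reaction energy to get the one in free energy, with a margin of 0.5 kcal/mol (how far that range reaches from its median); neither margin says how accurate a reaction energy is at this level: each measures the spread of the correction. On this step the coarser rule gives -11.6 kcal/mol against -10.8 kcal/mol computed: 0.8 kcal/mol apart, inside the coarser rule's margin of 2.0 kcal/mol. By the class's median, 3.5 kcal/mol less 14.1 kcal/mol, the estimate for this step is -10.6 kcal/mol: a gap of 0.2 kcal/mol to the computed -10.8 kcal/mol, inside the class's margin of 0.5 kcal/mol; the nearer estimate is the class's.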